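`C[C:1](=O)[N:7](C)/[C:8](C)=[N:4]/c1ccncc1`

Take the bond to be made, C1-N4, and the bond to be broken, C1-N7, and read them off the drawing: `C[C:1](=O)[N:7](C)/[C:8](C)=[N:4]/c1ccncc1>>C[C:1](=O)[N:4](c1ccncc1)/[C:8](C)=[N:7]/C`. The step drawn here, read from left to right, is a 1,3-shift of an acyl group between the two nitrogens of an amidine.

What do you have on the left? Start at C1. It is the carbonyl carbon of an acetyl group, so it bears a methyl group and a doubly bonded oxygen, and its third bond is to N7. And N7? It has three neighbours: C1, a methyl group and C8. C8 is the amidine carbon. It bears a methyl group of its own, a single bond to N7 and a double bond to N4. What sits on N4? As drawn it has two neighbours, C8 and a pyridine ring. That ring has six ring atoms, five carbons and one nitrogen, and it is attached through the carbon para to the ring nitrogen. Neither side of the drawing carries a formal charge, and the two structures are isomers: no atom is gained or lost.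

What has to change? At C1, the bond C1-N7 breaks and the bond C1-N4 forms in the same step, while C1 keeps its methyl group and its oxygen. Inside the amidine, N7-C8 rises to a double bond and C8-N4 drops to a single bond. Which parts stay untouched? The methyl group on C8, the methyl group on N7 and every bond of the pyridine ring are the same on both sides.

What is new on the right, then? In `C/[N:7]=[C:8](\C)[N:4]([C:1](C)=O)c1ccncc1`, N4 bears the acetyl group beside its pyridine ring, and N7, with its methyl group, is now the doubly bonded nitrogen of the amidine.

In this class one molecule passes through the saddle point; level, geometries and harmonic frequencies: B3LYP-D3(BJ)/def2-SVP; an ideal gas, 298.15 K, 1 atm; barriers count from the reactant at its lowest located minimum. A Gibbs free energy of activation adds to the electronic barrier the changes in zero-point energy, thermal enthalpy and, times minus the temperature, entropy. This reaction's barrier: 30.4 kcal/mol in electronic energy, 29.6 kcal/mol in free energy; the correction is -0.8 kcal/mol. Over 59 counted reactions of the class: a median of -1.3 kcal/mol, -2.1 kcal/mol to -0.5 kcal/mol for four in five; here it lies inside that range. Taking 1.3 kcal/mol off the electronic barrier of each of these reactions gave the one in free energy to within 0.8 kcal/mol in at least four cases in five: the margin to keep. For this reaction the median correction gives 29.1 kcal/mol, the computed barrier 29.6 kcal/mol: a gap of 0.5 kcal/mol, inside the margin.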